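The forecaster thought of a ring on seeing this: `F[C:6]([CH:9]=[CH2:3])=[CH2:1].Fc1c(F)c(F)c(C[CH:4]=[O:2])c(F)c1F>>Fc1c(F)c(F)c(C[C@H:4]2[CH2:3][CH:9]=[C:6](F)[CH2:1][O:2]2)c(F)c1F`. I read the drawing before anything else. The step drawn here, read from left to right, is a hetero-Diels-Alder reaction of a diene with a heterodienophile. Partner A is `[CH2:3]=[CH:9][C:6](=[CH2:1])F`, which bears C1, C3, C6 and C9, and partner B is `[O:2]=[CH:4]Cc1c(F)c(F)c(F)c(F)c1F`, which bears O2 and C4.

I take partner A. It is a chain of four carbons, running C1, C6, C9, C3. C6-C1 and C3-C9 are its double bonds, and C9-C6 is the single bond between them. Fluorine stands on C6. I take partner B. C4 and O2 make up the carbonyl group. C4 also bears a methylene group, and that group leads to a pentafluorophenyl ring.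

Now the product. C3-C4 forms. C1-O2 forms. Those are the two new bonds, and they close a ring of six atoms: O2, C4, C3, C9, C6 and C1. C9-C6 rises to a double bond. C3-C9 drops to a single bond. C6-C1 drops to a single bond. C4-O2 drops to a single bond. Fluorine stays on C6, and the methylene link stays on C4. I commit to that reading of the structures and move on.

What did the forecaster make of them? The forecaster mistakenly reasoned that the fluorine on C6 would feed electron density toward C3 through its lone pair, which in fact feeds C1. It reasoned from this that C3 would be the nucleophilic end, and that C4 would be the electrophilic partner for it, though the nucleophilic end is probably C1. The forecaster expected C3-C4 to be short and well developed at the transition state. The forecaster thought that C1-O2 would join two electron-rich atoms. It expected that bond to stay long at the transition state. The forecaster reasoned that the fluorinated ring would help the aldehyde through induction. It reasoned that the missing Lewis acid would weigh against that help. The forecaster concluded that the transition state would be central, given the advanced carbon-carbon bond.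

I turn to the calculation. The saddle point has a single imaginary frequency of 600i cm-1. The path runs in one stage. The reacting atoms form a ring of six atoms there, and the arrangement is endo.

How long is each forming bond? I start with the carbon-carbon bond. The optimised structure has C3-C4 at 1.99 Å at the transition state. The forecast of 2.05 Å for C3-C4 was 0.06 Å too long, which counts as a hit. Now the carbon-oxygen bond. The same structure has C1-O2 at 2.06 Å. The forecast of 2.45 Å for C1-O2 was 0.39 Å too long. I look at the end of the path for scale. There I find C3-C4 at 1.54 Å at the product end of the path and C1-O2 at 1.41 Å. The motion at the saddle point comes next. Of the stretching of the two forming bonds in the imaginary mode, C3-C4 makes up 70%.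

Now the energy, and I fix the setting for it. The setting, unless another is named: electronic energy with zero-point energy, ωB97M-V/def2-TZVP//B3LYP-D3(BJ)/def2-SVP, the gas phase, with a barrier measured from the separated molecules. For the whole step, the calculation has a reaction energy of -21.5 kcal/mol in electronic energy with zero-point energy between the separate, relaxed molecules of the two sides at ωB97M-V/def2-TZVP//B3LYP-D3(BJ)/def2-SVP in the gas phase. How high is the climb? Level after level on the same structures (the saddle point and the minima on both sides, from B3LYP-D3(BJ)/def2-SVP), the barrier in electronic energy with zero-point energy above the separated molecules in the gas phase reads 21.7 kcal/mol at B3LYP-D3(BJ)/def2-SVP, 20.8 kcal/mol at B3LYP-D3(BJ)/6-31G(d), 20.4 kcal/mol at PBE0-D3(BJ)/def2-SVP, 25.5 kcal/mol at ωB97X-D/def2-SVP and 29.3 kcal/mol at ωB97M-V/def2-TZVP. The blind forecast of 24.0 kcal/mol for the barrier in electronic energy with zero-point energy above the separated molecules at ωB97M-V/def2-TZVP//B3LYP-D3(BJ)/def2-SVP in the gas phase was 5.3 kcal/mol too low.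

Which way does electron density flow? I begin with the frontier orbitals. The gap from the HOMO of partner A to the LUMO of partner B at B3LYP-D3(BJ)/def2-SVP, 5.4 eV, is smaller than the gap from the HOMO of partner B to the LUMO of partner A at B3LYP-D3(BJ)/def2-SVP, 6.0 eV. I need the charges next, and I define them. The bond orders are of Wiberg's kind, in the IAO basis and the charges are IAO charges, at B3LYP-D3(BJ)/def2-SVP. Partner A has given up 0.21 e of charge at the transition state, and partner B has taken up 0.21 e of charge at the transition state. I check two atoms, each at both ends of the comparison. On C1 I read -0.35 e on C1 at the reactant end of the path, and next -0.17 e on C1 at the transition state. On C4 I read 0.28 e on C4 at the reactant end of the path, and next 0.16 e on C4 at the transition state.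

Where does the saddle point stand between the two ends? I go through the bonds one at a time. Along the carbon chain the calculation shows a C9-C6 bond order of 1.39, a C3-C9 bond order of 1.39 and a C6-C1 bond order of 1.44. The carbonyl group shows a C4-O2 bond order of 1.43. The new bonds show a C3-C4 bond order of 0.50 and a C1-O2 bond order of 0.35. C3-C4 has covered 51% of the way to its product bond order. C1-O2 has covered 36% of the way to its product bond order. At the transition state, C3-C4 is further along than C1-O2. The two forming bonds have made 43% of their change in bond order on average at the transition state. The blind forecast that the transition state would be central holds: this is a central transition state.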